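One carbon separates the two reactions: the substrate meets bromomethane, `CBr`, in one and bromoethane, `CCBr`, in the other. The substrate itself, `c1(CNC(c2ncc3cccnc3[c:1]2[O-:9])=O)c(C(=O)NC)cc(F)cc1`, carries its formal negative charge on the oxygen O9, bonded to the ring carbon C1, and is identical in both. The bromomethane member is drawn as `c1(ncc2cccnc2[c:1]1[O-:9])C(=O)NCc1ccc(F)cc1C(=O)NC.[CH3:3][Br:7]>>CNC(=O)c1c(ccc(F)c1)CNC(c1[c:1]([O:9][CH3:3])c2c(cccn2)cn1)=O.[Br-:7]`, and the bromoethane member as `c12cnc([c:1]([O-:9])c2nccc1)C(=O)NCc1ccc(cc1C(NC)=O)F.C[CH2:3][Br:7]>>N(C)C(=O)c1c(ccc(F)c1)CNC(=O)c1[c:1]([O:9][CH2:3]C)c2c(cn1)cccn2.[Br-:7]`. In each, O9-C3 forms and C3-Br7 breaks, and Br7 leaves as bromide. The change sits on C3, the one atom that both of these bonds share: in the bromomethane member C3 bears three hydrogens, and in the bromoethane member it bears two hydrogens and a methyl group. The methyl group stands on neither O9 nor Br7. Two questions are open. How high is the barrier in each member? And what do the two bonds at C3 look like at each transition state? Each step is a displacement of halide from an alkyl halide by an aryloxide.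

For the energies, gas-phase electronic energy is meant, counted from the complex of the two partners, if nothing else is said. Behind the coordinates and energies stands a neural network potential named OrbMol v2. In the calculation, from the bromomethane member to the bromoethane member the barrier goes up by 5.2 kcal/mol, from 17.6 kcal/mol to 22.8 kcal/mol. The path began from one starting conformer.

Now the transition states, one bond at a time. How far does O9 stand from C3 in each? For this distance, O9-C3 at the transition state of the bromomethane member, 1.97 Å, and that bond at the transition state of the bromoethane member, 1.95 Å, are about the same. The other bond at C3 is the one to Br7. How far apart are C3 and Br7 in each? In the optimised structures, C3-Br7 at the transition state of the bromomethane member, 2.43 Å, is shorter than that bond at the transition state of the bromoethane member, 2.58 Å. The potential stands in for ωB97M-V/def2-TZVPD.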